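`O=[S@:9]1[O:8][CH2:2][CH:4]=[CH:6][C@@H:5]1c1ccco1>>O=[S:9]=[O:8].c1coc(/[CH:5]=[CH:6]/[CH:4]=[CH2:2])c1`

`COC[C@@H:5]1[CH:6]=[CH:4][CH2:2][O:8][S@:9]1=O>>COC/[CH:5]=[CH:6]/[CH:4]=[CH2:2].O=[S:9]=[O:8]`

Each of the two reactions drawn here, read from left to right, is a retro-hetero-Diels-Alder loss of sulfur dioxide from a sultine to a diene.

The single change between the two structures lies on C5: the 2-furyl member carries a furan ring there, bonded through the ring carbon next to the ring oxygen, and the methoxymethyl member carries a methylene group that bears a methoxy group. The rest of the two reactants is drawn alike. Each is a six-membered ring of S9, O8, C2, C4, C6 and C5, with a double bond between C4 and C6 and a further oxygen doubly bonded to S9. C5 and S9 are both stereocentres. In both reactions two bonds break, C5-S9 and C2-O8, and no bond forms between atoms that were previously apart. Along the chain, C5-C6 rises to a double bond, C4-C2 rises to a double bond and C6-C4 drops to a single bond, while O8-S9 rises to a double bond. The varied group stands directly on C5, an atom that loses its bond to S9. Each reaction gives sulfur dioxide, made of S9 and its two oxygens, and an open-chain diene running through C5, C6, C4 and C2, trans at C5-C6, with C2 as its methylene end and the varied group still on C5.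

Either member's barrier starts from the reactant at its lowest located minimum; the level and the medium stay the same throughout: B3LYP-D3(BJ)/def2-SVP, in the gas phase; one set of geometries, from B3LYP-D3(BJ)/def2-SVP, serves both kinds of energy, and the harmonic frequencies come from there too; a gap is called only where it is larger than 1.0 kcal/mol; the free energies are for 298.15 K, each molecule taken as an ideal gas at 1 atm.

The barriers in electronic energy are 15.7 kcal/mol for the 2-furyl member and 20.7 kcal/mol for the methoxymethyl member; the 2-furyl member's is the lower by 5.0 kcal/mol.

In free energy one finds a barrier of 13.8 kcal/mol for the 2-furyl member and of 18.4 kcal/mol for the methoxymethyl member: the two lie 4.6 kcal/mol apart, and the 2-furyl member has the lower barrier.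

Going from electronic energy to free energy, the barrier of the 2-furyl member moves by -1.9 kcal/mol, that of the methoxymethyl member by -2.3 kcal/mol; the methoxymethyl member's barrier less the 2-furyl member's makes a gap of +5.0 kcal/mol before the change and of +4.6 kcal/mol after, a move of 0.4 kcal/mol.

Over 306 counted pairs, made of 266 reactions of this class, the median size of a barrier's move is 1.9 kcal/mol, that of a gap's move 0.3 kcal/mol; 0.6 kcal/mol or less is the move of eight gaps in ten; where the gap is called in electronic energy, in 158 pairs, the order holds in free energy in 148, turns in none and is too close to call in 10; this pair is among those counted.

If a further pair of this class is in question, carry the gap over from electronic energy to free energy unchanged and allow 0.6 kcal/mol, which covers eight cases of ten; against a gap's 0.3 kcal/mol, a barrier's own median move is 1.9 kcal/mol: twice as much or more; these numbers leave aside how near the harmonic treatment comes to the truth.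

With 0.4 kcal/mol, the move of this pair's gap lies within the allowance of 0.6 kcal/mol; and the order stands: the lower barrier is the 2-furyl member's in electronic energy and in free energy.

How often such an estimate holds was counted on some computed cases of the class; for further cases it may hold less often.

Outside that comparison, on the same geometries, the more reliable ωB97M-V/def2-TZVP gives electronic barriers of 24.9 kcal/mol for the 2-furyl member and 25.9 kcal/mol for the methoxymethyl member. By those values the two barriers are too close to rank. In free energy, by the same corrections as above, they become 23.0 kcal/mol for the 2-furyl member and 23.6 kcal/mol for the methoxymethyl member, so there the two barriers are too close to rank.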